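Here are two members of one reaction: the formyl member, `O=C[C:1]([CH:8]=[CH2:2])=[CH2:5].c1csc([CH:9]=[O:7])c1>>O=C[C:1]1=[CH:8][CH2:2][C@H:9](c2cccs2)[O:7][CH2:5]1`, and the fluoro member, `F[C:1]([CH:8]=[CH2:2])=[CH2:5].c1csc([CH:9]=[O:7])c1>>F[C:1]1=[CH:8][CH2:2][C@H:9](c2cccs2)[O:7][CH2:5]1`. Four further members belong with them. What do all six share, and where do they part?

All six share the aldehyde `[O:7]=[CH:9]c1cccs1` and a chain of four carbons, C5, C1, C8 and C2, with a methylene group at each end. Two bonds form: C2-C9 and C5-O7. The two differ in the atoms they join: C2-C9 joins carbon to carbon, and C5-O7 joins carbon to oxygen. As drawn, C8-C1 rises to a double bond, C2-C8 drops to a single bond, C1-C5 drops to a single bond, and C9-O7 drops to a single bond. In every member the reacting atoms form a ring of six atoms at the transition state. The drawn product holds a six-membered ring with one oxygen in it, and the thiophene ring stays on C9.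

Where do the members differ? They differ in the group on C1. That carbon is an inner atom of the chain. It stands one bond from C5 and two bonds from C2, and the group on it belongs to neither new bond. In `[CH2:2]=[CH:8][C:1](=[CH2:5])Br`, `[CH2:2]=[CH:8][C:1](=[CH2:5])Cl` and `[CH2:2]=[CH:8][C:1](=[CH2:5])F`, the bromo, chloro and fluoro members, a halogen atom is bonded straight to C1. In `[CH2:2]=[CH:8][C:1](=[CH2:5])C#N` and `[CH2:2]=[CH:8][C:1](=[CH2:5])C=O`, the cyano and formyl members, C1 bears a carbon with a multiple bond, a triple bond to nitrogen in the one and a double bond to oxygen in the other. In `[CH2:2]=[CH:8][C:1](=[CH2:5])C`, the methyl member, C1 bears a carbon with three hydrogens. That makes three groupings as drawn.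

How high is the climb in each member? Energies are given in electronic energy at ωB97M-V/def2-TZVP//B3LYP-D3(BJ)/def2-SVP in the gas phase, unless something else is named, and a barrier is counted from the separated molecules. Across the six, the calculation finds a range of 8.0 kcal/mol between the lowest and the highest value of the barrier in electronic energy above the separated molecules at ωB97M-V/def2-TZVP//B3LYP-D3(BJ)/def2-SVP in the gas phase in the series. In rising order of the barrier in electronic energy above the separated molecules at ωB97M-V/def2-TZVP//B3LYP-D3(BJ)/def2-SVP in the gas phase: the formyl member, 22.9 kcal/mol; the cyano member, 25.2 kcal/mol; the bromo member, 27.9 kcal/mol, and the methyl member, 28.4 kcal/mol, and the chloro member, 28.5 kcal/mol, about the same; the fluoro member, 30.9 kcal/mol.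

Where on the path does the transition state stand, and how evenly do the two new bonds change? These questions concern bond orders, and the bond orders are of Wiberg's kind, in the IAO basis, at B3LYP-D3(BJ)/def2-SVP. As for the place on the path, the transition state is central in all six members. On average the two forming bonds stand at 44% of their change in bond order at the transition state of the formyl member, and on average the two forming bonds stand at 45% of their change in bond order at the transition state of the fluoro member.

Are the two new bonds evenly advanced at that point? In rising order of the synchronicity at the transition state: the formyl member, 0.67; the cyano member, 0.73; the bromo member, 0.97, and the chloro member, 0.98, and the methyl member, 0.98, and the fluoro member, 0.99, about the same. At the transition state of the formyl member, C2-C9 is less advanced than C5-O7, and at the transition state of the cyano member, C5-O7 is further along than C2-C9. C2-C9 and C5-O7 are about equally far along at the transition state of the fluoro member, and at the transition state of the methyl member, C2-C9 and C5-O7 are about equally far along.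

Does the reaction energy go along with the barrier here? The six members stand, in rising order of the reaction energy in electronic energy between the separate, relaxed molecules of the two sides at ωB97M-V/def2-TZVP//B3LYP-D3(BJ)/def2-SVP in the gas phase: the formyl member, -26.6 kcal/mol; the cyano member, -23.5 kcal/mol, and the methyl member, -23.4 kcal/mol, and the bromo member, -23.3 kcal/mol, and the chloro member, -23.0 kcal/mol, about the same; the fluoro member, -21.4 kcal/mol.

Among the six members, in every pair that differs in both, the lower barrier in electronic energy above the separated molecules at ωB97M-V/def2-TZVP//B3LYP-D3(BJ)/def2-SVP in the gas phase goes with the lower reaction energy between the separate, relaxed molecules of the two sides; in three further pairs the barrier differs though the reaction energy does not.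

What distance separates C2 from C9 at the transition state? The optimised structures place the members, in rising order of the length of C2-C9 at the transition state: the fluoro member, 2.08 Å, and the methyl member, 2.09 Å, and the bromo member, 2.11 Å, and the chloro member, 2.11 Å, about the same; the cyano member, 2.30 Å; the formyl member, 2.34 Å.

Among the six members, in every pair that differs in both, the lower barrier in electronic energy above the separated molecules at ωB97M-V/def2-TZVP//B3LYP-D3(BJ)/def2-SVP in the gas phase goes with the longer C2-C9 distance at the transition state; in three further pairs the barrier differs though that distance does not.

Now the new bond on the oxygen side of the ring, C5-O7. Two optimised structures have C5-O7 measuring 1.78 Å at the transition state of the cyano member and C5-O7 measuring 1.73 Å at the transition state of the formyl member. Three structures have C5-O7 measuring 1.92 Å at the transition state of the bromo member, C5-O7 measuring 1.92 Å at the transition state of the chloro member and C5-O7 measuring 1.94 Å at the transition state of the fluoro member. The methyl structure has C5-O7 measuring 1.96 Å at the transition state of the methyl member.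

Among the six members, in every pair that differs in both, the lower barrier in electronic energy above the separated molecules at ωB97M-V/def2-TZVP//B3LYP-D3(BJ)/def2-SVP in the gas phase goes with the shorter C5-O7 distance at the transition state; in three further pairs the barrier differs though that distance does not.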